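As drawn, `COC(=O)C[C:5]#[N+:9][S-:3].c1coc([CH:1]=[CH2:4])n1>>COC(=O)C[C:5]1=[N:9][S:3][C@H:1](c2ncco2)[CH2:4]1` has a methylene group bearing a methyl ester on C5, with N9 next to C5 and S3 on N9 at the far end of that chain. In the other molecule an oxazole ring sits on C1, while C4 is an unsubstituted terminal methylene end. Partner A is `COC(=O)C[C:5]#[N+:9][S-:3]`, which bears S3, C5 and N9, and partner B is `[CH2:4]=[CH:1]c1ncco1`, which bears C1 and C4. The step drawn here, read from left to right, is a 1,3-dipolar cycloaddition of a nitrile sulfide to an alkene.

Two new bonds form, C5-C4 and S3-C1. C4-C1 drops to a single bond, and C5-N9 goes from the triple bond drawn to a double bond. The product as drawn holds a five-membered ring.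

The forecaster reasoned that the ester-bearing methylene would make C5 the more electrophilic end of partner A. It reasoned that C4 would be the more nucleophilic end of the vinyl group, so the C5-C4 contact should develop first. The forecaster thought the soft, diffuse sulfur end would engage the more substituted C1 only loosely, and it judged that S3-C1 could stay long without penalty. The forecaster reasoned that a weakly bound dipole of high energy should react readily, and it reasoned that the conjugated vinyl group should help further.

The optimised structure has C5-C4 at 2.19 Å and S3-C1 at 2.91 Å at the transition state. The ring closes with C5-C4 measuring 1.52 Å at the product end of the path and S3-C1 measuring 1.88 Å. The blind forecast of 2.20 Å for C5-C4 at the transition state was 0.01 Å too long, which counts as a hit. For the sulfur end of the ring, the forecast of 2.55 Å for S3-C1 was 0.36 Å too short.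

How far has each bond come? The charges are IAO charges and the bond orders are of Wiberg's kind, in the IAO basis, at B3LYP-D3(BJ)/def2-SVP. The two new contacts carry a bond order of 0.30 for C5-C4 at the transition state and a bond order of 0.19 for S3-C1, and the two bonds already present in the partners carry a bond order of 2.17 for C5-N9 and a bond order of 1.59 for C4-C1. C5-C4 has made 30% of its change in bond order, and S3-C1 has made 20% of its change in bond order. Along the path S3-C1 lags behind C5-C4. The blind forecast that C5-C4 would be further along than S3-C1 at the transition state has the numbers leaning in its favour: they put C5-C4 ahead, though not by enough on every measure for a firm call. On average the two forming bonds stand at 25% of their change in bond order at the transition state, and the transition state is early. Along the path the bonds change in one stage.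

Which partner gives electrons? Partner A has given up 0.03 e of charge at the transition state, and partner B has taken up 0.03 e of charge at the transition state.

For the energies, what follows is electronic energy with zero-point energy at ωB97M-V/def2-TZVP on geometries from B3LYP-D3(BJ)/def2-SVP in the gas phase wherever nothing else is named, with each barrier counted from the complex of the two partners. What does it cost to bend each partner into shape? The electronic distortion energy of partner A at B3LYP-D3(BJ)/def2-SVP in the gas phase, 14.1 kcal/mol, is larger than that of partner B, 4.1 kcal/mol. Opposite these costs stands an electronic interaction energy of -19.7 kcal/mol between the two distorted partners at the transition state at B3LYP-D3(BJ)/def2-SVP in the gas phase.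

How high is the step? The climb from the complex comes out as a barrier in electronic energy with zero-point energy above the complex of the two partners at ωB97M-V/def2-TZVP//B3LYP-D3(BJ)/def2-SVP in the gas phase that comes to 14.6 kcal/mol. The blind forecast of 11.0 kcal/mol for the barrier in electronic energy with zero-point energy above the complex of the two partners at ωB97M-V/def2-TZVP//B3LYP-D3(BJ)/def2-SVP in the gas phase was 3.6 kcal/mol too low. The path closes with a reaction energy in electronic energy with zero-point energy between the minima at the two ends of the path at ωB97M-V/def2-TZVP//B3LYP-D3(BJ)/def2-SVP in the gas phase that comes to -41.2 kcal/mol.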